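Three bonds have to be made or broken in `C[C:3]1=[C:6](C(F)F)[CH2:7]O[CH2:5]1>>C[c:3]1[c:6](C(F)F)[cH:7]o[cH:5]1.[H][H]`: H7-H5, H7-C7 and C5-H5. The step drawn here, read from left to right, is a loss of dihydrogen from a five-membered ring (a 1,4-elimination across the ring). The left side is a single molecule, a dihydrofuran, whose five-membered ring holds four carbons and one oxygen. The right side holds two molecules, a furan and dihydrogen. H7-H5 is the new bond on the product side, and it joins the hydrogen that C7 gives up to the hydrogen that C5 gives up. H7-C7 breaks and C5-H5 breaks. C7 and C5 are the ring carbons with two hydrogens each on the left side and one each on the right, and the ring oxygen stands between them. C3 carries the methyl group and C6 the difluoromethyl group. Written with localised bonds, the furan shows a changed pattern in the ring: C7-C6 rises to a double bond, C3-C5 rises to a double bond, and C6-C3 drops to a single bond. Both reaction energies are taken between the separate, relaxed molecules of the two sides, the reactant side's energy being taken off the product side's; the class is one in which one molecule becomes two; the geometries, the harmonic frequencies and the energies all come from one level, B3LYP-D3(BJ)/def2-SVP in the gas phase. A correction of -7.6 kcal/mol leads from this step's reaction energy of 13.4 kcal/mol in electronic energy to 5.8 kcal/mol with zero-point energy. Zero-point energy is what vibrations hold even at absolute zero; one molecule ends as two, so some vibrations have turned into free motion, and the product side holds less zero-point energy. Leaving the class aside and counting all 8,144 computed steps in which one molecule becomes two, none larger than 24 non-hydrogen atoms, the middle one of the corrections is -3.8 kcal/mol; four in five stay between -5.0 kcal/mol and -2.4 kcal/mol; so a step of no known class is estimated by its electronic reaction energy less 3.8 kcal/mol, with 1.4 kcal/mol as the margin. In this one class 210 steps are counted: median correction -7.7 kcal/mol, four fifths of them between -8.9 kcal/mol and -7.6 kcal/mol; the step told here stands at the upper end of that range. The class's rule gives a further step's reaction energy with zero-point energy as its electronic reaction energy less 7.7 kcal/mol, give or take 1.2 kcal/mol, that range's farthest reach from its median; both margins are on the correction between the two kinds of energy, neither on the level's own error. On this step the coarser rule gives 9.6 kcal/mol against 5.8 kcal/mol computed: 3.8 kcal/mol apart, outside the coarser rule's margin of 1.4 kcal/mol. The class's rule on this step: 13.4 kcal/mol less 7.7 kcal/mol gives 5.7 kcal/mol, 0.1 kcal/mol from the computed 5.8 kcal/mol, inside the class's margin of 1.2 kcal/mol; here the class's rule comes nearer.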